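Question: what does this step make of its two molecules, and what separates its two sides?

In `C[C:3]#[N+:2][CH2-:7].CS/[CH:4]=[CH:6]/C>>CS[C@H:4]1[C:3](C)=[N:2][CH2:7][C@@H:6]1C`, a methyl group sits on C3 of the nitrile ylide `[CH2-:7][N+:2]#[C:3]C`, and C7 at its other end is a methylene end with a formal negative charge, bonded to the formally positive N2. In the alkene `C/[CH:6]=[CH:4]/SC`, C4 bears a methylthio group and C6 a methyl group, and the double bond is drawn trans. As drawn, from left to right, this step is a 1,3-dipolar cycloaddition of a nitrile ylide to an alkene.

The product side holds one molecule, `CS[C@H:4]1[C:3](C)=[N:2][CH2:7][C@@H:6]1C`, with a ring of five atoms: N2, C3, C4, C6 and C7. Two bonds form. The new bond C3-C4 joins the methyl-bearing carbon of the ylide to the methylthio-bearing carbon of the alkene, and the new bond C7-C6 joins the methylene end to the methyl-bearing carbon of the alkene. C4-C6 drops to a single bond. The triple bond at N2 stands as a double bond to C3 in the product, and both formal charges are gone. C4 and C6 are stereocentres in the product as drawn.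

Both reaction energies are taken between the separate, relaxed molecules of the two sides, the reactant side's energy being taken off the product side's; in this class two molecules become one; the geometries, the harmonic frequencies and the energies all come from one level, B3LYP-D3(BJ)/def2-SVP in the gas phase; each species counts as an ideal gas at 1 atm, 298.15 K. In electronic energy the reaction energy is -70.9 kcal/mol, in free energy -51.0 kcal/mol: this step's correction comes to +19.9 kcal/mol. The entropy term alone comes to +15.5 kcal/mol: the product is one molecule where two moved and turned freely, and that motion is now vibration; beside the entropy term stands +4.4 kcal/mol of zero-point energy and thermal enthalpy. Taking every class together, over 22,021 computed steps in which two molecules become one, none larger than 28 non-hydrogen atoms, the median of the corrections is +18.1 kcal/mol and four in five fall between +16.1 kcal/mol and +19.7 kcal/mol; for a step whose class is not counted, that gives: electronic reaction energy plus 18.1 kcal/mol, margin 2.0 kcal/mol. That count is mostly of cycloadditions, though, and a whole class of any kind can lie outside its margin, often at about 15 kcal/mol. Among 262 counted steps of this class the median correction is +19.4 kcal/mol; +18.3 kcal/mol to +20.3 kcal/mol holds four in five; this step's own correction lies inside that range. With the class known, add 19.4 kcal/mol to a further step's electronic reaction energy to get the one in free energy, with a margin of 1.1 kcal/mol, as far as that range reaches from the median; it is the correction's spread that the margin measures: how accurate the reaction energy is at this level is another matter. The coarser rule, worked on this step, gives -52.8 kcal/mol where the calculation has -51.0 kcal/mol: 1.8 kcal/mol apart, inside the coarser rule's margin of 2.0 kcal/mol. By the class's median, -70.9 kcal/mol plus 19.4 kcal/mol, the estimate for this step is -51.5 kcal/mol: a gap of 0.5 kcal/mol to the computed -51.0 kcal/mol, inside the class's margin of 1.1 kcal/mol; of the two the class's rule lands nearer.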